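Let us put on the board what the forecaster could see: the reactant `[H]/N=[C:1](\[N:9]=[C:5]=O)[NH:2]N`, the product `N=[C:1]=[N:9][C:5](=O)[NH:2]N`, the list of bonds that change, and the method. What it could not see is any number from the calculation. So everything it said came from the drawing.

Let us read the drawing ourselves. N2 carries the terminal amino group and sits on C1. C1 is linked through N9 to C5, and C5 bears the oxygen. In the step N2-C1 breaks and N2-C5 forms. The four atoms N2, C1, N9 and C5 make up the ring of the transition state.

Now the forecaster's line of thought. The forecaster reasoned that N2 attacks C5 as a nucleophile. It thought that C5 should be the most attractive site of the molecule for such an attack. The forecaster argued that the lone pair of N9 would help to push N2 off C1. Against this, the forecaster held that a four-membered cyclic transition state should be costly, and that the bond from N2 to the conjugated carbon would not be easy to break. From these two sides it guessed its barrier. For the geometry, the forecaster expected bonding to C5 to develop early, so the new bond should be the slightly shorter of the two partial bonds. The forecaster judged that two partial bonds of comparable length would mean a central transition state.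

We turn to the calculation, geometry first. It locates a saddle point with a single imaginary frequency of 327i cm-1, and the path has a single stage. At that point the calculation gives lengths of 1.52 Å for N2-C5 and 1.88 Å for N2-C1 at the transition state. For reference, the ends of the path show N2-C1 at 1.39 Å at the reactant end of the path and N2-C5 at 1.36 Å at the product end of the path.

How far have the bonds changed there? A word on definitions: the charges are IAO charges and the bond orders are of Wiberg's kind, in the IAO basis, at B3LYP-D3(BJ)/def2-SVP. The calculation finds that N2-C5 has made 69% of its change in bond order at the transition state, and that N2-C1 has made 61% of its change in bond order. The ring as a whole shows a synchronicity of 0.94 at the transition state. Looking at the motion along the imaginary mode, of the stretching of the two forming and breaking bonds in the imaginary mode, N2-C1 makes up 97%.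

Now we need the height, and with it a convention: barriers are counted from the minimum at the reactant end of the path; unless something else is named they are given in electronic energy, in the gas phase, at ωB97M-V/def2-TZVP//B3LYP-D3(BJ)/def2-SVP. The calculation gives a barrier of 33.5 kcal/mol in electronic energy above the minimum at the reactant end of the path at ωB97M-V/def2-TZVP//B3LYP-D3(BJ)/def2-SVP in the gas phase. Between the two ends it gives a reaction energy of -1.5 kcal/mol in electronic energy between the minima at the two ends of the path at ωB97M-V/def2-TZVP//B3LYP-D3(BJ)/def2-SVP in the gas phase.

We go through the guesses one by one. On the height: the blind forecast of 30.0 kcal/mol for the barrier in electronic energy above the minimum at the reactant end of the path at ωB97M-V/def2-TZVP//B3LYP-D3(BJ)/def2-SVP in the gas phase came out 3.5 kcal/mol too low. On the new bond: the blind forecast of 1.70 Å for N2-C5 at the transition state came out 0.18 Å too long. On the bond that is given up: the forecast of 1.80 Å for N2-C1 came out 0.08 Å too short, which counts as a hit. On the place of the saddle point along the path: the blind forecast that the transition state would be central does not hold: the saddle point is late.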